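`COC(=O)[CH:4]=[N+:3]=[N-:9].C[C:1](C)=[N:7]CC#N`

Bonds to make: C4-C1 and N9-N7, each joining the two molecules of this reaction: `COC(=O)[CH:4]=[N+:3]=[N-:9].C[C:1](C)=[N:7]CC#N>>COC(=O)[C@H:4]1[N:3]=[N:9][N:7](CC#N)[C:1]1(C)C`. As drawn, from left to right, this step is a 1,3-dipolar cycloaddition of a diazo compound to an imine.

Notes on the left side. The diazo compound `COC(=O)[CH:4]=[N+:3]=[N-:9]` is a chain of C4, N3 and N9, drawn with a formal plus on N3 and a formal minus on N9. C4 is the carbon end of that chain and N9 the terminal nitrogen. C4 carries one hydrogen and a methyl ester group. The imine `C[C:1](C)=[N:7]CC#N` has its double bond between C1 and N7. C1 carries two methyl groups, and N7 carries a cyanomethyl group, with its cyano group on the far end of the methylene carbon.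

Now the right side. The single product `COC(=O)[C@H:4]1[N:3]=[N:9][N:7](CC#N)[C:1]1(C)C` is a five-membered ring of two carbons and three nitrogens. C4-C1 is the new carbon-carbon bond of that ring, and N9-N7 is the new nitrogen-nitrogen bond. C4-N3 drops to a single bond. C1-N7 drops to a single bond as well. No bond is lost outright. The formal charges on N3 and N9 are absent from the product drawing. N7 ends as a ring nitrogen with three single bonds. C4 is drawn as a stereocentre in the product, a feature the left side lacks.

For both reaction energies the reactant side's energy is taken off the product side's: a difference between the separate, relaxed molecules of the two sides; throughout this class two molecules become one; a single level serves throughout, B3LYP-D3(BJ)/def2-SVP in the gas phase, for geometries and harmonic frequencies too; free energies are for ideal gases at 298.15 K, each species at 1 atm. The electronic reaction energy of this step, -17.1 kcal/mol, becomes 1.6 kcal/mol in free energy: the correction amounts to +18.7 kcal/mol. By itself the entropy term is +15.4 kcal/mol: of two molecules' translation and rotation only one molecule's is left in the product; the rest of the correction, +3.3 kcal/mol, is zero-point energy and thermal enthalpy. Whatever the class, over 22,021 computed steps in which two molecules become one, the largest with 28 non-hydrogen atoms, the corrections centre on a median of +18.1 kcal/mol, with four in five between +16.1 kcal/mol and +19.7 kcal/mol; so a step of no known class is estimated by its electronic reaction energy plus 18.1 kcal/mol, with 2.0 kcal/mol as the margin. That count is mostly of cycloadditions, though, and a whole class of any kind can lie outside its margin, often at about 15 kcal/mol. The 68 steps counted for this class have their median correction at +18.6 kcal/mol, and four in five of the corrections lie between +17.5 kcal/mol and +19.5 kcal/mol; the step told here stands inside that range. The class's rule gives a further step's reaction energy in free energy as its electronic reaction energy plus 18.6 kcal/mol, give or take 1.1 kcal/mol, that range's farthest reach from its median; the margins told here describe the correction's spread, not the reaction energy's accuracy. On this step the coarser rule gives 1.0 kcal/mol against 1.6 kcal/mol computed: 0.6 kcal/mol apart, inside the coarser rule's margin of 2.0 kcal/mol. With the class known, -17.1 kcal/mol plus 18.6 kcal/mol comes to 1.5 kcal/mol, which leaves 0.1 kcal/mol to the computed 1.6 kcal/mol, inside the class's margin of 1.1 kcal/mol; on this step the class's rule is the closer of the two.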